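At the reactant end of the path, before any bond has started to change, the molecule is a six-membered carbon ring carrying a methyl group and a cyclopentyl group. The reaction as drawn is `C[C:6]1=[CH:11][CH2:5][CH:10]=[C:4](C2CCCC2)[CH2:9]1>>C[c:6]1[cH:11][cH:5][cH:10][c:4](C2CCCC2)[cH:9]1.[H][H]`. The step drawn here, read from left to right, is a loss of dihydrogen from a cyclohexa-1,4-diene to an arene. The diene is `C[C:6]1=[CH:11][CH2:5][CH:10]=[C:4](C2CCCC2)[CH2:9]1`, and the products are the arene `C[c:6]1[cH:11][cH:5][cH:10][c:4](C2CCCC2)[cH:9]1` and dihydrogen, `[H][H]`. Reading round the ring of the diene gives the atoms in the order C6, C11, C5, C10, C4, C9, and back to C6. C11-C6 and C4-C10 are the double bonds as drawn. C5 and C9 are the saturated ring atoms, each a methylene carbon with two hydrogens, and they stand opposite each other, with C11 and C6 between them on one side and C10 and C4 on the other. One hydrogen on each of these carbons is named here after its carbon: H5 on C5 and H9 on C9. These are the atoms that react. H5-C5 breaks, C9-H9 breaks and H5-H9 forms, in the same step, and the new molecule of dihydrogen departs from the ring. Each methylene carbon keeps its second hydrogen, and in the arene C5 and C9 are ring carbons with one hydrogen each. The ring bonds C5-C11, C5-C10, C6-C9 and C9-C4, single as drawn in the diene, gain double-bond character; C11-C6 and C4-C10, double as drawn in the diene, become ring bonds of the arene. The substituents stand on the ring carbons next to C9. C6 bears the methyl group and C4 bears the cyclopentyl group, so each ring neighbour of C9 carries a carbon group. C5 has a different neighbourhood: its ring neighbours C11 and C10 each bear a hydrogen and no substituent. The cyclopentyl group is a saturated five-membered ring joined to C4 through one of its carbons, and none of its bonds changes as drawn. The methyl group likewise passes unchanged into the arene, where the substituents stand in a meta relation, with C9 between them. Energies are electronic, at B3LYP-D3(BJ)/def2-SVP in the gas phase, counted from the minimum at the reactant end of the path; how far a bond has come means the share made of its change in Wiberg bond order between the path's two ends. 46.2 kcal/mol up to the saddle point, -1.7 kcal/mol from end to end of the path. The saddle point has H5-H9 at 1.03 Å (bond order 0.43), H5-C5 at 1.51 Å (bond order 0.46) and C9-H9 at 1.50 Å (bond order 0.46). There the three forming and breaking bonds have come 48% of their way on the mean; in its class, 113 steps computed alike, the median is 48% and eight of ten lie between 46% and 48%: this step lies at the upper edge of that span, within a point of its end. Halved at the median of their reaction energies, -2.4 kcal/mol, these steps show a median of 47% at the saddle points of the more downhill half and of 48% in the other half: within a point of each other: in this class the two halves do not part; this step is of the less downhill half. The 167 classes computed alike, cut in three by their median reaction energies: in the most downhill third (-107.9 kcal/mol to -35.0 kcal/mol) the classes' saddle points lie at a median of 26%, in the middle third at 39%, in the third at the uphill end (-7.8 kcal/mol to +38.4 kcal/mol) at 51%; this step's class, at -2.4 kcal/mol, is of the last third; for related steps textbooks know this direction, the more downhill the earlier the saddle point, as the Hammond postulate. Within 2 points of the median of this step's class: there lie eight of ten or more of its steps, and so much a next step of the class has to allow for.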